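`O=[C:8]=[CH:5]Cl.FC(F)(F)c1cccc([CH:3]=[O:6])c1>>O=[C:8]1[C@H:5](Cl)[C@@H:3](c2cccc(C(F)(F)F)c2)[O:6]1`

`O=[C:8]=[CH:5]F.FC(F)(F)c1cccc([CH:3]=[O:6])c1>>O=[C:8]1[C@@H:5](F)[C@H:3](c2cccc(C(F)(F)F)c2)[O:6]1`

The two reactions drawn here belong to one class: read from left to right, each is a [2+2] cycloaddition of a ketene with a carbonyl compound to a beta-lactone.

Both reactions start from one aldehyde, a benzaldehyde with a trifluoromethyl group on the ring meta to the formyl carbon C3, whose oxygen is O6. The partner in each case is a ketene: its central carbon C8 is double-bonded to an oxygen and to C5, and C5 carries one hydrogen and one halogen. The chloro member starts from chloroketene, the fluoro member from fluoroketene. In both reactions two bonds form: C5-C3 joins the halogen-bearing ketene carbon to the aldehyde carbon, and C8-O6 joins the central ketene carbon to the aldehyde oxygen. C5-C8 drops to a single bond, and C3-O6 drops to a single bond; the atoms of each pair stay joined. The oxygen on C8 remains there as a carbonyl oxygen. The one group that is changed is the halogen on C5: chlorine in the chloro member, fluorine in the fluoro member. It sits directly on a reacting atom, one that gains a bond through C5-C3. Each product is a beta-lactone, with a four-membered ring of three carbons and one oxygen. In that ring, C8 is the carbonyl carbon bonded to O6, C5 bears the halogen and a hydrogen, and C3 bears the substituted benzene ring and a hydrogen.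

The two barriers have one kind of zero: the separated molecules; the barriers are told in electronic energy, all of them at B3LYP-D3(BJ)/def2-SVP; one set of geometries, from the gas phase, serves both media; a gap is called only where it is larger than 1.0 kcal/mol. In the gas phase one finds a barrier of 9.8 kcal/mol for the chloro member and of 5.7 kcal/mol for the fluoro member; the fluoro member's is the lower by 4.1 kcal/mol. The chloro member's barrier stands at 8.7 kcal/mol and the fluoro member's at 5.3 kcal/mol in a conductor-like polarizable continuum model of toluene, a gap of 3.4 kcal/mol with the fluoro member as the lower. With the change of medium the chloro member's barrier moves by -1.1 kcal/mol and the fluoro member's by -0.4 kcal/mol; taken as the fluoro member's barrier less the chloro member's, the gap is -4.1 kcal/mol in the gas phase and -3.4 kcal/mol in the conductor-like model of toluene, a move of 0.7 kcal/mol. Among 458 counted pairs that 356 reactions of the class form, a gap moves by 0.3 kcal/mol in the median where a barrier moves by 0.5 kcal/mol (sizes alone), and by 0.7 kcal/mol or less in eight pairs of ten; 335 of the pairs have a gap that is called in the gas phase: in the conductor-like model of toluene the order is kept in 318 of these, turned round in none and too close to call in 17; this pair is among those counted. Where a further pair of the class comes in, take the gap in the gas phase as the estimate of the gap in the conductor-like model of toluene, usually to within 0.7 kcal/mol; the barriers themselves move somewhat further: 0.5 kcal/mol in the median against 0.3 kcal/mol, less than twice as far; what is counted is how the change of medium carries through a pair, not the error of the continuum model. This pair's gap moves by 0.7 kcal/mol, within the 0.7 kcal/mol that eight of ten keep; the order of the two holds, with the fluoro member the lower in the gas phase as in the conductor-like model of toluene.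

How often such an estimate holds was counted on some computed cases of the class; for further cases it may hold less often.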